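Take the step as drawn, and read the groups at its reacting atoms: `O=[c:3]1[o:5][n:8][c:4](-[c:7]2ccc(-c3ccc(F)cc3)nc2)[o:6]1>>O=[C:3]=[O:5].Fc1ccc(-c2cc[c:7]([N:8]=[C:4]=[O:6])cn2)cc1`. As drawn, from left to right, this step is a loss of carbon dioxide from a dioxazolone to an isocyanate (the Lossen type).

What do you have on the left? One molecule, built round a five-membered ring of two carbons, two oxygens and one nitrogen. Walk it by its labels. C3 bears a carbonyl oxygen outside the ring and is bonded to the ring oxygens O5 and O6; O5 is bonded to N8, O6 to C4, and a double bond joins N8 to C4. What sits on C4? A pyridine ring, attached through its carbon C7. The pyridine nitrogen lies one atom away from C7, and the other carbon next to that nitrogen carries a phenyl ring with fluorine at the position opposite its link to the pyridine. N8 carries no group beyond its ring partners.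

And on the right? Two molecules. One is carbon dioxide, with C3 between O5 and the oxygen that was the carbonyl oxygen of the ring. The other is the isocyanate: the pyridine ring is now joined through C7 to N8, the nitrogen of the isocyanate group, whose carbon is C4 and whose oxygen is O6.

Which bond is new? C7-N8 forms: C7 passes from C4 to N8. Which bonds are gone? C7-C4 breaks, N8-O5 breaks and C3-O6 breaks. What becomes of the oxygens? C4-O6 rises to a double bond, and O5-C3 rises to a double bond.

A reaction energy is the difference between the separate, relaxed molecules of the two sides; only the level of the energy changes: the geometries are those of B3LYP-D3(BJ)/def2-SVP; electronic energies in the gas phase are used throughout. From B3LYP/def2-SVP to B3LYP-D3(BJ)/def2-SVP this step's reaction energy goes from -44.9 kcal/mol to -41.4 kcal/mol; the shift is +3.5 kcal/mol. Among the 256 steps counted for this class, the same change of level shifts the reaction energy by +3.5 kcal/mol in the median, by +3.2 kcal/mol to +4.2 kcal/mol in eight of ten; this step is among those counted and lies inside that span. With a further step of this class in hand, add 3.5 kcal/mol to the value at B3LYP/def2-SVP, and the result estimates its reaction energy at B3LYP-D3(BJ)/def2-SVP, usually to within 0.7 kcal/mol, as far as that span reaches from the median; such a margin covers the move from one level to the other and says nothing of the error left at the second. On this step -44.9 kcal/mol plus 3.5 kcal/mol gives -41.4 kcal/mol, which is the value computed at B3LYP-D3(BJ)/def2-SVP to the tenth.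

How often such an estimate holds was counted on some computed cases of the class; for further cases it may hold less often.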